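`F[C:8]1=[CH:2][CH:7]=[CH:5][C@H:4]1[SiH3:3]>>F[C@:8]1([SiH3:3])[CH:2]=[CH:7][CH:5]=[CH:4]1`

`N#Cc1ccc([C:8]2=[CH:2][CH:7]=[CH:5][C@@H:4]2[SiH3:3])cc1>>N#Cc1ccc([C@@:8]2([SiH3:3])[CH:2]=[CH:7][CH:5]=[CH:4]2)cc1`

Read from left to right, both reactions drawn here are of one class: each is a [1,5]-sigmatropic shift of a silyl group around a cyclopentadiene ring.

A single group separates the two reactants: C8 bears a fluorine atom in the fluoro member and a 4-cyanophenyl ring in the 4-cyanophenyl member, and the rest of each molecule is the same. That benzene ring is attached to C8 through one ring carbon, with the cyano group on the ring carbon opposite. Each reactant is a cyclopentadiene, a ring of five carbon atoms with two double bonds and one saturated carbon. The saturated carbon is C4, which carries one hydrogen and the silyl group, whose silicon is Si3; its ring neighbour C8 is an end of the drawn double bond C8-C2, and the other drawn double bond is C7-C5. In both members the Si3-C4 bond breaks and the Si3-C8 bond forms. C8-C2 drops to a single bond, as does C7-C5, while C4-C5 rises to a double bond, as does C2-C7. The changed group therefore stands directly on an atom that gains a bond. Each product is again a cyclopentadiene, now with C8 as the saturated carbon, carrying both the silyl group and the group that distinguishes the member, while C4 keeps its hydrogen.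

At 1.0 kcal/mol or less a gap counts as too close to call; both levels are asked on one set of geometries, optimised at B3LYP-D3(BJ)/def2-SVP; electronic energy and the gas phase hold for every barrier here; the zero of both barriers is the reactant at its lowest located minimum.

At B3LYP-D3(BJ)/def2-SVP, the fluoro member has a barrier of 19.8 kcal/mol and the 4-cyanophenyl member one of 17.4 kcal/mol; the gap is 2.4 kcal/mol, and the lower barrier is the 4-cyanophenyl member's.

For the fluoro member the barrier at B3LYP-D3(BJ)/def2-TZVP is 19.1 kcal/mol, for the 4-cyanophenyl member it is 17.0 kcal/mol; the gap is 2.1 kcal/mol, and the lower barrier is the 4-cyanophenyl member's.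

The fluoro member's barrier moves by -0.7 kcal/mol from B3LYP-D3(BJ)/def2-SVP to B3LYP-D3(BJ)/def2-TZVP, the 4-cyanophenyl member's by -0.4 kcal/mol: the gap (the 4-cyanophenyl member's barrier less the fluoro member's) goes from -2.4 kcal/mol to -2.1 kcal/mol and so moves by 0.3 kcal/mol.

Among 132 counted pairs that 107 reactions of the class form, by size, the median move is 0.4 kcal/mol for a barrier and 0.3 kcal/mol for a gap, and eight gaps of ten move by 0.6 kcal/mol or less; the order that is called at B3LYP-D3(BJ)/def2-SVP, in 98 pairs, stands at B3LYP-D3(BJ)/def2-TZVP in 93, is turned round in none and is too close to call in 5; this pair is one of those counted.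

Where a further pair of the class comes in, the gap at B3LYP-D3(BJ)/def2-SVP stands for the gap at B3LYP-D3(BJ)/def2-TZVP, give or take 0.6 kcal/mol in eight cases of ten; the barriers themselves move somewhat further: 0.4 kcal/mol in the median against 0.3 kcal/mol, less than twice as far; these numbers leave aside how near either level comes to the truth.

With 0.3 kcal/mol, the move of this pair's gap lies within the 0.6 kcal/mol that eight of ten keep; the 4-cyanophenyl member has the lower barrier at B3LYP-D3(BJ)/def2-SVP and at B3LYP-D3(BJ)/def2-TZVP alike: the order holds.

How often such an estimate holds was counted on some computed cases of the class; for further cases it may hold less often.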